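The first thought on looking at `COC(=O)C[C:6]#[N+:9][S-:7].CCOC(=O)[C:3]#[CH:1]>>CCOC(=O)[c:3]1[c:6](CC(=O)OC)[n:9][s:7][cH:1]1` goes to the two ends that must meet. As drawn, from left to right, this step is a 1,3-dipolar cycloaddition of a nitrile sulfide to an alkyne. Partner A is `COC(=O)C[C:6]#[N+:9][S-:7]`, which bears C6, S7 and N9, and partner B is `[CH:1]#[C:3]C(=O)OCC`, which bears C1 and C3.

Read the drawing atom by atom. In partner A the chain runs from S7 through N9 to C6, and C6 carries a methylene group that leads on to a methyl ester. In partner B the triple bond joins C1, which still bears its hydrogen, to C3, which bears the ethyl ester. C6-C3 forms on one side of the new ring and S7-C1 forms on the other. Both ester groups are drawn the same on either side of the arrow. The product, `CCOC(=O)[c:3]1[cH:1][s:7][n:9][c:6]1CC(=O)OC`, has a five-membered ring. N9 ends up between S7 and C6, and the hydrogen stays on C1.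

The forecaster reasoned that partner A was an unstable and highly reactive molecule. It reasoned that closing a ring with two new sigma bonds would release a great deal of free energy. The transition state should then sit early, with both forming bonds still long. The forecaster thought that joining two molecules would add an entropic cost to the electronic barrier, and that the free-energy barrier should carry that cost. For S7-C1 the forecaster expected a long contact because sulfur would be large and its orbital would reach far out. The forecaster expected complementary charges on C3 and C6 to draw C6-C3 in.

That ends the forecast. The calculation now comes item by item, with geometry ahead of energy.

Start with the new carbon-carbon contact. The optimised structure has C6-C3 measuring 2.41 Å at the transition state, set beside C6-C3 measuring 1.45 Å at the product end of the path. The blind forecast of 2.28 Å for C6-C3 at the transition state is 0.13 Å shorter than the calculated value and counts as a hit.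

Now the sulfur side of the ring. Here the saddle point has S7-C1 measuring 2.59 Å, set beside S7-C1 measuring 1.71 Å at the product end of the path. The blind forecast of 2.42 Å for S7-C1 at the transition state is 0.17 Å shorter than the calculated value.

Lengths alone leave open how much bonding is present, and for that a second measure is needed: bond orders are Wiberg bond orders in the IAO basis and charges are IAO charges, at B3LYP-D3(BJ)/def2-SVP. The two new contacts show a bond order of 0.19 for C6-C3 at the transition state and a bond order of 0.29 for S7-C1. The two triple bonds of the drawing come in at a bond order of 2.25 for C6-N9 and a bond order of 2.55 for C3-C1. How far along the way to the product is that? C6-C3 has covered 15% of the way to its product bond order, and S7-C1 has covered 22% of the way to its product bond order. The two forming bonds have made 19% of their change in bond order on average. The blind forecast that the transition state would be early holds: the saddle point is early. Along the path the bonds change in one stage.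

Which filled orbital lies closer to which empty one in the two separate molecules? The gap from the HOMO of partner B to the LUMO of partner A at B3LYP-D3(BJ)/def2-SVP, 7.2 eV, is larger than the gap from the HOMO of partner A to the LUMO of partner B at B3LYP-D3(BJ)/def2-SVP, 4.5 eV. What about charge passing between the two molecules at the saddle point? Partner A has given up 0.14 e of charge at the transition state, and partner B has taken up 0.14 e of charge at the transition state.

Energies enter now, and energies are given in free energy (harmonic, 1 atm) at ωB97M-V/def2-TZVP//B3LYP-D3(BJ)/def2-SVP in the gas phase, unless something else is named, and a barrier is counted from the separated molecules. Each molecule pays a price for being bent into its saddle-point shape. The electronic distortion energy of partner B at B3LYP-D3(BJ)/def2-SVP in the gas phase, 7.8 kcal/mol, is smaller than that of partner A, 11.4 kcal/mol. What do the two bent molecules get back from each other? The calculation has an electronic interaction energy of -22.5 kcal/mol between the two distorted partners at the transition state at B3LYP-D3(BJ)/def2-SVP in the gas phase.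

Two questions remain, the overall change and the height of the pass. Across the whole drawing, from one side of the arrow to the other, stands a -79.3 kcal/mol reaction energy in free energy (harmonic, 1 atm) between the separate, relaxed molecules of the two sides at ωB97M-V/def2-TZVP//B3LYP-D3(BJ)/def2-SVP in the gas phase. The climb to the saddle point comes out as a barrier of 17.4 kcal/mol in free energy (harmonic, 1 atm) above the separated molecules at ωB97M-V/def2-TZVP//B3LYP-D3(BJ)/def2-SVP in the gas phase. The blind forecast of 19.0 kcal/mol for the barrier in free energy (harmonic, 1 atm) above the separated molecules at ωB97M-V/def2-TZVP//B3LYP-D3(BJ)/def2-SVP in the gas phase lies 1.6 kcal/mol over the calculated value and counts as a hit.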